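`C[C@H:6]1[CH:9]=[C:5](c2ccc([N+](=O)[O-])cc2)[CH2:4][S:8]1(=O)=O`

Two bonds have to break, C6-S8 and C4-S8, in `C[C@H:6]1[CH:9]=[C:5](c2ccc([N+](=O)[O-])cc2)[CH2:4][S:8]1(=O)=O>>C/[CH:6]=[CH:9]\[C:5](c1ccc([N+](=O)[O-])cc1)=[CH2:4].O=[S:8]=O`. As drawn, from left to right, this step is a cheletropic loss of sulfur dioxide from a 3-sulfolene to a diene. The left side is one molecule, a five-membered ring of four carbons and one sulfur with a single carbon-carbon double bond in it. S8 is bonded to C6 and C4 and carries two oxygens, each drawn with a double bond. From C6 the ring runs by a single bond to C9, by a double bond to C5, and by a single bond to C4. C6 carries a methyl group and one hydrogen and is drawn as a stereocentre. C9 carries one hydrogen, C5 a para-nitrophenyl group, and C4 two hydrogens. The right side is two molecules. One is sulfur dioxide, made up of S8 and its two oxygens. The other is an open-chain diene built on C6, C9, C5 and C4, with the methyl group on C6 and the para-nitrophenyl group on C5. No pair of atoms that stands apart in the reactant is joined in the products; the new double bonds lie between atoms already bonded. C6-C9 rises to a double bond, and C5-C4 rises to a double bond. C9-C5 drops to a single bond. C4 is now a methylene end. The stereocentre at C6 is gone, and the double bond at C6 is drawn with the methyl group and C5 on the same side.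

By reaction energy is meant the difference between the separate, relaxed molecules of the two sides; the energies are electronic, in the gas phase; only the level of the energy changes: the geometries are those of B3LYP-D3(BJ)/def2-SVP. This step's reaction energy reads 11.3 kcal/mol at B3LYP-D3(BJ)/def2-SVP and 15.4 kcal/mol at B3LYP-D3(BJ)/def2-TZVP: a shift of +4.1 kcal/mol. Within the class, over 493 counted steps, the same change of level shifts the reaction energy by +4.1 kcal/mol in the median, by +2.3 kcal/mol to +5.6 kcal/mol in eight of ten; this step is among those counted and lies inside that span. For a further step in this class, add 4.1 kcal/mol to the value at B3LYP-D3(BJ)/def2-SVP, and the result estimates its reaction energy at B3LYP-D3(BJ)/def2-TZVP, give or take 1.8 kcal/mol (how far the span above reaches from its median); that margin is on the change of level alone. Worked on this step, 11.3 kcal/mol plus 4.1 kcal/mol makes 15.4 kcal/mol: the value at B3LYP-D3(BJ)/def2-TZVP, to the tenth.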